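A student asks: for the step `Cl[C:8]([CH:9]=[CH2:4])=[CH2:2].C[C:6](C=O)=[CH2:3]>>C[C@:6]1(C=O)[CH2:4][CH:9]=[C:8](Cl)[CH2:2][CH2:3]1`, how high is the barrier, and how far have the new bonds come at the transition state?

The forecaster reasoned at first sight that the four-carbon chain would add across the double bond of the other molecule and close a ring. As drawn, from left to right, this step is a Diels-Alder reaction. To keep the names straight, partner A is `[CH2:4]=[CH:9][C:8](=[CH2:2])Cl`, which bears C2, C4, C8 and C9, and partner B is `[CH2:3]=[C:6](C)C=O`, which bears C3 and C6.

You can read the skeleton straight off the drawing, so let us do that together. In partner A the chlorine stands on C8, C8 is double-bonded to C2, and C9 is double-bonded to C4. In partner B, C6 bears a methyl group and a formyl group and is double-bonded to C3. In the product two bonds form, C4-C6 and C2-C3, and a ring of six carbons closes. C4-C9, C8-C2 and C6-C3 each drop to a single bond, and C9-C8 rises to a double bond. The chlorine stays on C8, and C6 keeps its methyl and formyl groups.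

Now follow the forecaster's thinking, with nothing but these structures in hand. The forecaster reasoned that the chlorine on C8 would make C2 the most nucleophilic end of partner A. C2 should pair with the unsubstituted end C3, and that bond was expected to be short at the transition state. The forecaster argued that the methyl and formyl groups on C6 would hold back bonding to C4, and it expected the C4-C6 distance to stay long. It reasoned as well that negative charge building during the approach would settle on C6 beside the formyl group. For the height of the climb, the forecaster judged that two substituents on a bond-forming carbon would raise the barrier. It expected a further free-energy cost from two molecules becoming one. It expected the transition state to sit early on the path of a step that should release energy.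

Now let us go through the calculation, one item at a time, and begin with the lengths. Start with the bond on the chlorine side of partner A. The calculation gives C2-C3 measuring 2.03 Å at the transition state. The forecast of 2.15 Å for C2-C3 turned out 0.12 Å too long, which counts as a hit. On the side of the methyl and formyl groups, the optimised structure has C4-C6 measuring 2.68 Å. The forecast of 2.45 Å for C4-C6 turned out 0.23 Å too short. For comparison, the ring closes on C2-C3 measuring 1.54 Å at the product end of the path and C4-C6 measuring 1.56 Å.

Lengths are one measure of how far a bond has come, and bond orders are another. Charges are IAO charges and bond orders are Wiberg bond orders in the IAO basis, at B3LYP-D3(BJ)/def2-SVP. For the two bonds that form, the optimised structure carries a C2-C3 bond order of 0.48 at the transition state and a C4-C6 bond order of 0.19. Inside partner A we find a C4-C9 bond order of 1.62, a C8-C2 bond order of 1.42 and a C9-C8 bond order of 1.30. Inside partner B there is a C6-C3 bond order of 1.41.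

Now set those values against the finished bonds. C2-C3 has covered 48% of the way to its product bond order, and C4-C6 has covered 20% of the way to its product bond order. On average the two forming bonds stand at 34% of their change in bond order. The blind forecast that the transition state would be early holds: the saddle point is early. Along the path C2-C3 changes before C4-C6, and along the path the bonds change in one stage.

Next, look at the charge carried by each molecule. Partner A has given up 0.09 e of charge at the transition state, and partner B has taken up 0.09 e of charge at the transition state. For the orbitals of the separate partners, the gap from the HOMO of partner B to the LUMO of partner A at B3LYP-D3(BJ)/def2-SVP, 5.8 eV, is larger than the gap from the HOMO of partner A to the LUMO of partner B at B3LYP-D3(BJ)/def2-SVP, 4.9 eV.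

Energies come at the end, and one convention covers them. Unless something else is named, an energy here is a free energy (harmonic, 1 atm) at ωB97M-V/def2-TZVP on geometries from B3LYP-D3(BJ)/def2-SVP in the gas phase and a barrier is counted from the separated molecules. Each partner pays a distortion cost to reach the saddle point, so take that bill apart. The electronic distortion energy of partner A at B3LYP-D3(BJ)/def2-SVP in the gas phase, 16.5 kcal/mol, is larger than that of partner B, 13.0 kcal/mol. The 16.5 kcal/mol of electronic energy to distort partner A, the 13.0 kcal/mol of electronic energy to distort partner B and the electronic interaction energy of -17.5 kcal/mol between them add up to the barrier of 12.0 kcal/mol in electronic energy above the separated molecules at B3LYP-D3(BJ)/def2-SVP in the gas phase. Over the full step the calculation reaches a -25.7 kcal/mol reaction energy between the separate, relaxed molecules of the two sides, in free energy (harmonic, 1 atm) at ωB97M-V/def2-TZVP//B3LYP-D3(BJ)/def2-SVP in the gas phase.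

That leaves the number you asked about at the start. For the climb itself, the calculation arrives at a 34.3 kcal/mol barrier above the separated molecules, in free energy (harmonic, 1 atm) at ωB97M-V/def2-TZVP//B3LYP-D3(BJ)/def2-SVP in the gas phase. The blind forecast of 28.0 kcal/mol for the barrier in free energy (harmonic, 1 atm) above the separated molecules at ωB97M-V/def2-TZVP//B3LYP-D3(BJ)/def2-SVP in the gas phase turned out 6.3 kcal/mol too low.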